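Which bonds have to be made and broken, named by atom label, in `C[C:4](=[O:2])[C:1](C1CCCC1)=[C:9]=[O:6].[CH:5]#[CH:3]>>C[c:4]1[o:2][cH:5][cH:3][c:9](=[O:6])[c:1]1C1CCCC1`?

The step drawn here, read from left to right, is a [4+2] cycloaddition of an alpha-oxoketene with an alkyne to a 4H-pyran-4-one.

Two bonds form, O2-C5 and C9-C3, and both are new on the product side. Nothing has to be broken outright: no pair of atoms bonded in the reactants stands apart in the product. The first reactant is a ketene, with C9 as its central carbon, double-bonded to O6 and to C1. C1 carries a cyclopentyl group and an acetyl group, whose carbonyl carbon is C4, with O2 as its oxygen and a methyl group as its other substituent. The second reactant is ethyne, whose carbons C5 and C3 share a triple bond and carry one hydrogen each. The product is one molecule with a six-membered ring, running O2, C5, C3, C9, C1, C4 and back to O2. C4-C1 rises to a double bond. C1-C9 drops to a single bond, and O2-C4 drops to a single bond too. C5-C3 is a double bond in the product. Outside the ring, O6 is the carbonyl oxygen on C9, the methyl group stands on C4 and the cyclopentyl group on C1.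

Reaction energies are differences between the separate, relaxed molecules of the two sides; one set of geometries, optimised at B3LYP-D3(BJ)/def2-SVP, serves both levels; the comparison is of electronic energies in the gas phase. At B3LYP-D3(BJ)/def2-SVP this step's reaction energy is -65.6 kcal/mol; at B3LYP-D3(BJ)/def2-TZVP it is -57.0 kcal/mol, a shift of +8.6 kcal/mol. For this class (277 counted steps), shifts run from +7.0 kcal/mol to +8.8 kcal/mol in eight cases of ten, with a median of +7.7 kcal/mol; this step, one of those counted, lies inside that span. On a further step of the class, the estimate of the reaction energy at B3LYP-D3(BJ)/def2-TZVP is the value at B3LYP-D3(BJ)/def2-SVP plus 7.7 kcal/mol, usually to within 1.1 kcal/mol, that span's farthest reach from its median; what the margin covers is the shift's spread among the counted steps, not the error of either level. Applied to this step, the rule turns -65.6 kcal/mol into -57.9 kcal/mol (plus 7.7 kcal/mol); the calculation at B3LYP-D3(BJ)/def2-TZVP has -57.0 kcal/mol; the difference, 0.9 kcal/mol, is inside the margin.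

How often such an estimate holds was counted on some computed cases of the class; for further cases it may hold less often.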